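On seeing `N/[C:6](=[CH:3]\O)[CH2:9][C:8](=O)O` beside `N[C:6]1([C:8](=O)O)[CH2:9][CH:3]1O`, the forecaster thought of a shift of the carboxyl carbon combined with a ring closure. What has to be read off the drawings before any estimate? C9-C8 breaks, C8-C6 forms, and C9-C3 forms. The product carries a ring of three carbon atoms, C6, C3 and C9, with the amino and carboxyl groups on C6 and the hydroxyl group on C3. The drawn double bond C6-C3 drops to a single bond.

The forecaster reasoned that the amino and hydroxyl groups would make the double bond rich in electrons, so that the carboxyl carbon should be drawn toward C6. It reasoned that this help would be limited, and it thought that a carboxyl carbon should migrate poorly. The forecaster argued that part of the cost of the small ring would have to be paid at the saddle point, so the climb was expected to be hard. The forecaster pictured the carboxyl carbon as the atom that would travel the greater distance, so its new contact to C6 was expected to trail the ring-closing contact and to be the longer of the two. The forecaster assumed that the old bond would be partly gone and that both new bonds would be partly made, so the saddle point was expected to lie in the middle of the path.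

What has to be known next is the geometry at the saddle point, where the reacting atoms form a ring of four. How close has the methylene carbon come to C3? The optimised structure has C9-C3 measuring 2.05 Å at the transition state, against C9-C3 measuring 1.49 Å at the product end of the path. The blind forecast of 1.95 Å for C9-C3 at the transition state was 0.10 Å too short, which counts as a hit. And how close is the carboxyl carbon to its new partner? Here the calculation finds C8-C6 measuring 1.62 Å. On this distance, the forecast of 2.10 Å for C8-C6 was 0.48 Å too long. The bond that has to be given up appears as C9-C8 measuring 1.53 Å, beside C9-C8 measuring 1.52 Å at the reactant end of the path.

Lengths alone do not say how far each bond has changed, and that needs a definition: by bond order is meant the Wiberg bond order in the IAO basis, by charge the IAO charge, at B3LYP-D3(BJ)/def2-SVP. With it, C8-C6 has made 72% of its change in bond order at the transition state, and C9-C3 has made 40% of its change in bond order. The guess that C8-C6 would trail C9-C3 and be the longer of the two does not hold. For the old bond, C9-C8 has made 11% of its change in bond order. The drawn double bond shows up as C6-C3 with a bond order of 1.27. Over the whole set, the three forming and breaking bonds have made 41% of their change in bond order on average. Where on the path does that put the saddle point? The blind forecast that the transition state would be central holds: this is a central transition state.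

How high is the climb? A convention comes before any energy: the level is ωB97M-V/def2-TZVP//B3LYP-D3(BJ)/def2-SVP in the gas phase and the energies are given in electronic energy, unless something else is named; a barrier is counted from the minimum at the reactant end of the path. The end point of the path is reached with a reaction energy in electronic energy between the minima at the two ends of the path at ωB97M-V/def2-TZVP//B3LYP-D3(BJ)/def2-SVP in the gas phase that comes to 8.4 kcal/mol. Does the height depend on the functional? One check gives a barrier of 77.6 kcal/mol in electronic energy above the minimum at the reactant end of the path at M06-2X/def2-TZVP//B3LYP-D3(BJ)/def2-SVP in the gas phase. The reference value is a barrier of 78.6 kcal/mol in electronic energy above the minimum at the reactant end of the path at ωB97M-V/def2-TZVP//B3LYP-D3(BJ)/def2-SVP in the gas phase. Against that number, the blind forecast of 62.0 kcal/mol for the barrier in electronic energy above the minimum at the reactant end of the path at ωB97M-V/def2-TZVP//B3LYP-D3(BJ)/def2-SVP in the gas phase was 16.6 kcal/mol too low.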